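`O=[C:3]=[CH:6]Cl.C1C[CH:8]=[CH:7]1`

What sits on the reacting atoms? On the left, C6 bears a chlorine and C3 bears the oxygen, while C7 and C8 each bear a methylene group of their ring: `O=[C:3]=[CH:6]Cl.C1C[CH:8]=[CH:7]1>>O=[C:3]1[C@@H:6](Cl)[C@@H:8]2CC[C@H:7]12`.

The step drawn here, read from left to right, is a [2+2] cycloaddition of a ketene with an alkene to a cyclobutanone.

What are the two molecules on the left? The first, `O=[C:3]=[CH:6]Cl`, is chloroketene, a chain of oxygen, C3 and C6 joined by two adjacent double bonds. The second, `C1=CCC1`, is cyclobutene, a ring of four carbons with one double bond.

What stands on the right? The product `O=[C:3]1[C@@H:6](Cl)[C@@H:8]2CC[C@H:7]12` is one molecule, a bicyclic ketone in which two four-membered rings share one bond. As drawn, it has three stereocentres: C6, C7 and C8.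

Which bonds are new, and which are gone? C6-C8 forms, and C3-C7 is a second new bond. These close a ring that takes C3 and C6 from the ketene and C7 and C8 from the alkene. C6-C3 drops to a single bond, and C7-C8 drops to a single bond, so the product keeps neither of these two double bonds.

Throughout this class two molecules become one; geometries, harmonic frequencies and energies are all computed at B3LYP-D3(BJ)/def2-SVP in the gas phase; a reaction energy here is the product side's energy less the reactant side's, taken between the separate, relaxed molecules of the two sides; each species counts as an ideal gas at 1 atm, 298.15 K. This step's reaction energy is -37.6 kcal/mol in electronic energy and -21.4 kcal/mol in free energy: a correction of +16.2 kcal/mol. By itself the entropy term is +13.0 kcal/mol: of two molecules' translation and rotation only one molecule's is left in the product; beside the entropy term stands +3.2 kcal/mol of zero-point energy and thermal enthalpy. Whatever the class, over 22,021 computed steps in which two molecules become one, the largest with 28 non-hydrogen atoms, +18.1 kcal/mol is the median correction, and from +16.1 kcal/mol to +19.7 kcal/mol lie four in five; so a step of no known class is estimated by its electronic reaction energy plus 18.1 kcal/mol, with 2.0 kcal/mol as the margin. That count is mostly of cycloadditions, though, and a whole class of any kind can lie outside its margin, often at about 15 kcal/mol. For the 85 steps counted in this class alone the correction has a median of +17.1 kcal/mol and spans +16.0 kcal/mol to +18.3 kcal/mol in four cases of five; this step lies inside that range. The reaction energy in free energy of a further step of this class is estimated by its electronic reaction energy plus 17.1 kcal/mol, the margin being 1.2 kcal/mol, as far as that range reaches from the median; the two margins come from how far the corrections scatter; the error of the level itself is in neither. On this step, by the count of molecules alone, -37.6 kcal/mol plus 18.1 kcal/mol gives -19.5 kcal/mol, 1.9 kcal/mol from the computed -21.4 kcal/mol: inside the count's margin of 2.0 kcal/mol. With the class known, -37.6 kcal/mol plus 17.1 kcal/mol comes to -20.5 kcal/mol, which leaves 0.9 kcal/mol to the computed -21.4 kcal/mol, inside the class's margin of 1.2 kcal/mol; here the class's rule comes nearer.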